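On seeing the structures, the forecaster thought of a ring closure in which the five-membered ring with its oxygen supplies four carbons and the chloro-substituted enal supplies two. What has to be fixed before anything else is who is who: partner A is `Br[c:9]1[cH:6][cH:2]o[cH:3]1`, which bears C2, C3, C6 and C9, and partner B is `O=C/[CH:4]=[CH:1]/Cl`, which bears C1 and C4. As drawn, the whole step is `Br[c:9]1[cH:6][cH:2]o[cH:3]1.O=C/[CH:4]=[CH:1]/Cl>>O=C[C@H:4]1[C@H:2]2O[C@H:3]([C:9](Br)=[CH:6]2)[C@@H:1]1Cl`. The bonds C2-C4 and C3-C1 are the two new bonds, and the ring oxygen ends up as a bridge in the product `O=C[C@@H]1[C@@H](Cl)[C@@H]2O[C@H]1C=C2Br`.

How high would the climb be? The forecaster reasoned that the five-membered ring gives up a stabilisation of its own as it puckers. It reasoned that the aldehyde group pulls electron density out of the double bond of the enal, and that the chlorine adds a further pull. The forecaster thought that the bromine draws density out of the other ring. From these points the forecaster concluded on its value for the barrier.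

Which of the two new bonds would be the shorter at the saddle point? The forecaster argued that the aldehyde group makes the two alkene carbons unequal. The carbon remote from the carbonyl group was expected to carry the larger share of the low-lying empty orbital, so the bond to it should be the shorter and more advanced one. The bond to the carbon that bears the aldehyde group was expected to be the longer one. Where on the path would the saddle point stand? The forecaster judged that the new bonds would be part-formed there, and that the ring would already have given up much of its stabilisation. It reasoned that the position should therefore be central.

Now to the calculation, geometry ahead of energy. The reacting atoms form a ring of six atoms at the saddle point, in the exo arrangement, with the aldehyde carbonyl group s-cis to the reacting double bond beside it. What is the distance between C2 and C4 there? The optimised structure has C2-C4 at 2.41 Å at the transition state. The forecast of 2.42 Å for C2-C4 came out 0.01 Å too long, which counts as a hit. And the other new bond? The same structure shows C3-C1 at 1.93 Å. On this second distance, the forecast of 2.18 Å for C3-C1 came out 0.25 Å too long.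

A length alone says nothing about how much bonding is in place, which calls for a definition: by bond order is meant the Wiberg bond order in the IAO basis, by charge the IAO charge, at B3LYP-D3(BJ)/def2-SVP. With that settled, C2-C4 stands at 30% of its change in bond order at the transition state, and C3-C1 stands at 57% of its change in bond order. Over both bonds, the two forming bonds have made 43% of their change in bond order on average. As to the place on the path, the blind forecast that the transition state would be central holds: the transition state is central.

What remains is the height, and a height needs a convention: the level is ωB97M-V/def2-TZVP//B3LYP-D3(BJ)/def2-SVP in the gas phase and the energies are given in electronic energy, unless something else is named; a barrier is counted from the separated molecules. The geometry level by itself yields a 15.8 kcal/mol barrier in electronic energy above the separated molecules at B3LYP-D3(BJ)/def2-SVP in the gas phase. The refined energy on the same geometry comes out as a 20.6 kcal/mol barrier in electronic energy above the separated molecules at ωB97M-V/def2-TZVP//B3LYP-D3(BJ)/def2-SVP in the gas phase. For that quantity, the blind forecast of 19.5 kcal/mol for the barrier in electronic energy above the separated molecules at ωB97M-V/def2-TZVP//B3LYP-D3(BJ)/def2-SVP in the gas phase came out 1.1 kcal/mol too low, which counts as a hit.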